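`C[CH:7]=[N+:3]=[N-:1].CN(C)C(=O)C[C:9]#[CH:5]>>CN(C)C(=O)C[C:9]1=[CH:5][C@@H:7](C)[N:3]=[N:1]1`

`[CH2:7]=[N+:3]=[N-:1].CN(C)C(=O)C[C:9]#[CH:5]>>CN(C)C(=O)C[C:9]1=[CH:5][CH2:7][N:3]=[N:1]1`

The two reactions drawn here belong to one class: read from left to right, each is a 1,3-dipolar cycloaddition of a diazo compound to an alkyne.

The methyl member and the hydrogen member differ at one atom: C7, the carbon end of the diazo compound, bears a methyl group and a hydrogen in the methyl member and two hydrogens in the hydrogen member. The diazo partner is diazoethane in the methyl member and diazomethane in the hydrogen member. In each, C7 is doubly bonded to N3, which carries the positive formal charge, and N3 is doubly bonded to the terminal N1, which carries the negative one. The other partner is the same in both: an alkyne whose terminal carbon C5 bears a hydrogen and whose inner carbon C9 bears a methylene link to a dimethylamide group. In both reactions, two new bonds form, C7-C5 and N1-C9, and no bond breaks. C7-N3 drops to a single bond, and C5-C9 drops to a double bond. The methyl group stands directly on C7, an atom of the new C7-C5 bond. Each product is a five-membered ring of C7, C5, C9, N1 and N3, with double bonds N3 to N1 and C5 to C9 and no formal charges. The dimethylamide chain stays on C9. C7 is the saturated ring carbon: a methylene in the hydrogen member's product, a stereocentre bearing methyl and hydrogen in the methyl member's.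

The energies at both levels rest on the geometries optimised at B3LYP-D3(BJ)/def2-SVP; a gap is called only where it is larger than 1.0 kcal/mol; either member's barrier starts from the separated molecules; the kind of energy and the medium stay the same throughout: electronic energy, in the gas phase.

At B3LYP/def2-SVP one finds a barrier of 16.4 kcal/mol for the methyl member and of 17.8 kcal/mol for the hydrogen member; the methyl member's is the lower by 1.4 kcal/mol.

At B3LYP-D3(BJ)/def2-SVP the calculation gives 10.8 kcal/mol for the methyl member and 13.0 kcal/mol for the hydrogen member: the methyl member has the lower one, by 2.2 kcal/mol.

The barriers move by -5.6 kcal/mol for the methyl member and by -4.8 kcal/mol for the hydrogen member between B3LYP/def2-SVP and B3LYP-D3(BJ)/def2-SVP; the gap, the hydrogen member's barrier less the methyl member's, goes from +1.4 kcal/mol to +2.2 kcal/mol: a move of 0.8 kcal/mol.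

Among 327 counted pairs that 313 reactions of the class form, a gap moves by 0.7 kcal/mol in the median where a barrier moves by 6.9 kcal/mol (sizes alone), and by 1.8 kcal/mol or less in eight pairs of ten; the order that is called at B3LYP/def2-SVP, in 238 pairs, stands at B3LYP-D3(BJ)/def2-SVP in 184, is turned round in 11 and is too close to call in 43; the count holds this pair too.

For a further pair of this class, the estimate of the gap at B3LYP-D3(BJ)/def2-SVP is the gap at B3LYP/def2-SVP, to within 1.8 kcal/mol in eight cases of ten; the barriers themselves move at least twice as far: 6.9 kcal/mol in the median against 0.7 kcal/mol; the 1.8 kcal/mol comes from the spread of the gaps' moves and holds nothing of the error of either level.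

With 0.8 kcal/mol, the move of this pair's gap lies within the 1.8 kcal/mol that eight of ten keep; the methyl member has the lower barrier at B3LYP/def2-SVP and at B3LYP-D3(BJ)/def2-SVP alike: the order holds.

How often such an estimate holds was counted on some computed cases of the class; for further cases it may hold less often.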